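`C1COC([C@H:7]2[CH:5]=[N:1][CH2:2]2)O1>>C1COC(/[CH:7]=[CH:5]\[N:1]=[CH2:2])O1`

`CCOC(=O)[C@H:7]1[CH:5]=[N:1][CH2:2]1>>CCOC(=O)/[CH:7]=[CH:5]\[N:1]=[CH2:2]`

As drawn, from left to right, either reaction is a four-electron ring opening of a 1-azetine.

One group tells the two structures apart: the 1,3-dioxolan-2-yl member carries a five-membered ring with two oxygens, joined through the carbon between those oxygens, and the ethoxycarbonyl member carries an ethyl ester group in that place. Each molecule holds a four-membered ring of three carbons and one nitrogen. Going round this ring, the atoms are C7, C5, N1 and C2, and C5-N1 is the double bond. In both reactions C7-C2 breaks and the ring opens. C5-N1 drops to a single bond, and C7-C5 and N1-C2 each rise to a double bond. The changed group sits on C7, an atom of the bond that breaks. Each product is an open chain of those four atoms, with the group still on C7 and C2 as a methylene end.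

For either member a barrier is the height above the reactant at its lowest located minimum; no structure is optimised anew in the solvent model: the geometries are the gas-phase ones; at 1.0 kcal/mol or less a gap counts as too close to call; every barrier below is an electronic energy at B3LYP-D3(BJ)/def2-SVP.

The 1,3-dioxolan-2-yl member comes to a barrier of 35.5 kcal/mol in the gas phase, the ethoxycarbonyl member to one of 31.6 kcal/mol, a gap of 3.9 kcal/mol with the ethoxycarbonyl member as the lower.

In a conductor-like polarizable continuum model of acetonitrile one finds a barrier of 36.3 kcal/mol for the 1,3-dioxolan-2-yl member and of 31.1 kcal/mol for the ethoxycarbonyl member, a gap of 5.2 kcal/mol with the ethoxycarbonyl member as the lower.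

Going from the gas phase to the conductor-like model of acetonitrile, the barrier of the 1,3-dioxolan-2-yl member moves by +0.8 kcal/mol, that of the ethoxycarbonyl member by -0.5 kcal/mol; the gap, the ethoxycarbonyl member's barrier less the 1,3-dioxolan-2-yl member's, goes from -3.9 kcal/mol to -5.2 kcal/mol: a move of 1.3 kcal/mol.

Across 399 counted pairs of 336 reactions in this class, 0.4 kcal/mol is the median size of a barrier's move and 0.4 kcal/mol that of a gap's; eight of ten gaps move by 0.9 kcal/mol or less; counted over the 266 pairs whose gap is called in the gas phase: the same order in the conductor-like model of acetonitrile in 248, the other order in none, too close to call in 18; this pair is among those counted.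

If a further pair of this class is in question, carry the gap over from the gas phase to the conductor-like model of acetonitrile unchanged and allow 0.9 kcal/mol, which covers eight cases of ten; a barrier by itself moves by 0.4 kcal/mol in the median, no further than a gap (0.4 kcal/mol); the 0.9 kcal/mol comes from the spread of the gaps' moves and says nothing of the error of the continuum model.

This pair's own move of the gap, 1.3 kcal/mol, lies beyond the 0.9 kcal/mol that covers eight cases of ten; the ethoxycarbonyl member has the lower barrier in the gas phase and in the conductor-like model of acetonitrile alike: the order holds.

How often such an estimate holds was counted on some computed cases of the class; for further cases it may hold less often.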